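I start from the drawing. The reactant is `COC(=O)O[C:5]#[C:8][CH2:9][O:6][CH:7]=[CH2:2]`. C5 is an alkyne carbon, and it carries the oxygen of a methyl carbonate group. Its triple-bond partner is C8. C8 is joined to the methylene C9, and C9 hangs on the ether oxygen O6. O6 in turn sits on a vinyl group, C7 and then the terminal methylene C2. I count the chain: C2, C7, O6, C9, C8, C5. Six atoms, and the two ends are C2 and C5.

Now the product, `COC(=O)O[C:5]([CH2:2][CH:7]=[O:6])=[C:8]=[CH2:9]`. C2-C5 forms. O6-C9 breaks. C7-O6 rises to a double bond, and an aldehyde appears at C7. C2-C7 drops to a single bond. C9-C8 rises to a double bond, and the triple bond C8-C5 drops to a double bond, so C5, C8 and C9 end as an allene. The carbonate stays on C5 throughout. The reacting atoms form a ring of six at the transition state.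

What do I want to know? Where on the path does the transition state lie? How high is it? Do the carbon-carbon bond and the carbon-oxygen bond change as a pair, or one after the other? And does the path run in a single sweep?

I fix my conventions. On the energies, what follows is electronic energy at B3LYP-D3(BJ)/def2-SVP in the gas phase wherever nothing else is named, with each barrier counted from the minimum at the reactant end of the path. On the bonds, the bond orders are of Wiberg's kind, in the IAO basis.

I walk the path from the reactant end. I watch two things: the gap between C2 and C5, and the ether link from O6 to C9. Near the start of the stretch, 3% into the stretch of the path in which the bonds change, the electronic energy at B3LYP-D3(BJ)/def2-SVP in the gas phase stands at 15.9 kcal/mol above the minimum at the reactant end of the path; C2-C5 is 2.49 Å long (bond order 0.07), O6-C9 is 1.46 Å long (0.89).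

Next I look for the top. In the calculation, the transition state lies at 33% of the stretch of the path in which the bonds change. I want both bonds at that very spot. There, 33% into the stretch of the path in which the bonds change, the electronic energy at B3LYP-D3(BJ)/def2-SVP in the gas phase stands at 23.9 kcal/mol above the minimum at the reactant end of the path; C2-C5 is 2.00 Å long (bond order 0.43), O6-C9 is 1.55 Å long (0.76). As for its character, judged by how far the bond changes have come, the transition state is early.

How high is that? The path's own top is a barrier in electronic energy above the minimum at the reactant end of the path at B3LYP-D3(BJ)/def2-SVP in the gas phase that comes to 23.9 kcal/mol. Beside it, on the same geometry, stands a barrier in electronic energy above the minimum at the reactant end of the path at ωB97M-V/def2-TZVP//B3LYP-D3(BJ)/def2-SVP in the gas phase that comes to 26.9 kcal/mol.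

Now I go past the top, toward the allene and the aldehyde. I keep my eye on the same two bonds. Further on, 75% into the stretch of the path in which the bonds change, the electronic energy at B3LYP-D3(BJ)/def2-SVP in the gas phase stands at 1.7 kcal/mol above the minimum at the reactant end of the path; C2-C5 is 1.56 Å long (bond order 0.92), O6-C9 is 2.00 Å long (0.20).

Is there a pause anywhere on the way? The computed profile says that the path has a single stage.

That leaves the question of sequence. I take each bond's midpoint of change. For the new bond, C2-C5 is half changed at 37% of the stretch of the path in which the bonds change. For the ether link, O6-C9 is half changed at 57% of that stretch. On the sequence as a whole, along the path O6-C9 lags behind C2-C5.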